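Can you walk me through what happens to this carbene along its path, and how high the barrier is?

Gladly. We start at the reactant end of the path, with the reaction as drawn: `C[O:2][C:1][CH2:7]c1ncco1>>C[O:2]/[CH:1]=[CH:7]\c1ncco1`. Take the left side. C1 carries two bonds, one to O2 of the methoxy group and one to C7. It is the carbene carbon. C7 carries H7, another hydrogen and a five-membered ring holding one nitrogen and one oxygen; the link to the ring runs through the ring carbon that stands between those two atoms. Now the right side. The former H7 sits on C1, C7 keeps its other hydrogen and its ring, and O2 is still attached to C1. The ring and the methyl carbon of the methoxy group are drawn the same on both sides. Reading the two sides against each other, H7-C1 forms, H7-C7 breaks, and C7-C1 rises to a double bond.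

The step drawn here, read from left to right, is a 1,2-shift of hydrogen in a singlet carbene.

The drawing tells us nothing about heights, or about where the transition state lies. For those we turn to the calculation. Throughout, barriers are counted from the minimum at the reactant end of the path; unless something else is named they are given in electronic energy, in the gas phase, at B3LYP-D3(BJ)/def2-SVP. Likewise, the bond orders are of Wiberg's kind, in the IAO basis. The path runs in one stage.

Now keep your eye on H7, which has C7 on one side and C1 on the other. 26% into the stretch of the path in which the bonds change, the electronic energy at B3LYP-D3(BJ)/def2-SVP in the gas phase stands at 14.2 kcal/mol above the minimum at the reactant end of the path; H7-C1 is 1.58 Å long (bond order 0.14), H7-C7 is 1.16 Å long (0.74).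

With C7, H7 and C1 in view, where does the transition state lie? The transition state comes at 51% of the stretch of the path in which the bonds change. And how far have the bond changes come when the path reaches it? Judged by how far the bond changes have come at the transition state, 45% on average (under 40% early, over 60% late), the transition state is central; the per cent of the stretch says where it lies on the way, which is another measure. How high does it stand? The calculation gives a barrier in electronic energy above the minimum at the reactant end of the path at B3LYP-D3(BJ)/def2-SVP in the gas phase that comes to 21.8 kcal/mol. Beside it stands a barrier in electronic energy above the minimum at the reactant end of the path at ωB97M-V/def2-TZVP//B3LYP-D3(BJ)/def2-SVP in the gas phase that comes to 24.6 kcal/mol.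

On the other side of the saddle point, turn back to H7 and its two carbons, and read the lengths of H7-C1 and H7-C7 once more, with their bond orders. 72% into the stretch of the path in which the bonds change, the electronic energy at B3LYP-D3(BJ)/def2-SVP in the gas phase stands at 13.6 kcal/mol above the minimum at the reactant end of the path; H7-C1 is 1.23 Å long (bond order 0.69), H7-C7 is 1.49 Å long (0.21). The point at 72% of that stretch is not the path's end: its energy stands 68.3 kcal/mol above the minimum at the product end of the path. The step as a whole has a reaction energy of -54.7 kcal/mol in electronic energy between the minima at the two ends of the path at B3LYP-D3(BJ)/def2-SVP in the gas phase.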